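`CO[C:8](=[O:4])[N-:9][N+:5]#[C:7]C1CCC1`

The one bond that has to be made is C7-O4, and the drawing names none that has to be broken: `CO[C:8](=[O:4])[N-:9][N+:5]#[C:7]C1CCC1>>CO[c:8]1[o:4][c:7](C2CCC2)[n:5][n:9]1`. As drawn, from left to right, this step is a ring closure of an N-acyl nitrile imine to a 1,3,4-oxadiazole. The ring closes through the carbonyl oxygen of the alkoxycarbonyl group on nitrogen, not through that group's alkoxy oxygen.

Read from the left, the reactant is an open chain. A methoxy group sits on C8, which also carries the carbonyl oxygen O4 and is joined to N9. N9 bears the formal negative charge and is bonded to N5, which bears the formal positive charge. N5 is triple-bonded to C7, and C7 carries a cyclobutyl ring. O4 and C7 stand at the two ends of a chain that runs through C8, N9 and N5, so joining them closes a ring. O4 has no bond to C7 in the reactant, and on the right it is bonded to both C7 and C8.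

The product `CO[c:8]1[n:9][n:5][c:7](C2CCC2)[o:4]1` holds a five-membered ring with one oxygen, two nitrogens and two carbons, and it carries no formal charges. In it the methoxy group stands on C8, the cyclobutyl ring stands on C7, and N5 and N9 lie side by side.

The charges are IAO charges and the bond orders are of Wiberg's kind, in the IAO basis. The new bond is not the only change in the drawing: with localised bonds in the ring, C8-O4 drops to a single bond, N9-C8 rises to a double bond, and C7-N5 is drawn triple on the left and double on the right.

Here the level is B3LYP-D3(BJ)/def2-SVP in the gas phase, energies are told in electronic energy and a barrier is measured from the minimum at the reactant end of the path, save where something else is named. The path runs in one stage. The pair of atoms to watch along the path is C7 and O4. Once 25% of the stretch of the path in which the bonds change lies behind, the electronic energy at B3LYP-D3(BJ)/def2-SVP in the gas phase has come to 9.0 kcal/mol above the minimum at the reactant end of the path; C7-O4 measures 2.30 Å (bond order 0.19).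

Where does the transition state lie? The transition state comes at 31% of the stretch of the path in which the bonds change. How high is the barrier? The calculation gives a barrier that comes to 9.1 kcal/mol above the minimum at the reactant end of the path, in electronic energy at B3LYP-D3(BJ)/def2-SVP in the gas phase. Beside it stands a barrier that comes to 6.8 kcal/mol above the minimum at the reactant end of the path, in electronic energy at ωB97M-V/def2-TZVP//B3LYP-D3(BJ)/def2-SVP in the gas phase. How far has the bond change come at the transition state? Judged by how far the bond change has come at the transition state, 19% (under 40% early, over 60% late), the transition state is early; the per cent of the stretch says where it lies on the way, which is another measure.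

Where is the change in C7-O4 at its midpoint? C7-O4 is half changed at 61% of the stretch of the path in which the bonds change. What stands between C7 and O4 at the next point of the path? Once 77% of the stretch of the path in which the bonds change lies behind, the electronic energy at B3LYP-D3(BJ)/def2-SVP in the gas phase has come to 3.2 kcal/mol below the minimum at the reactant end of the path; C7-O4 measures 1.70 Å (bond order 0.75). At 77% of that stretch the path is not yet at its end: the energy there lies 20.3 kcal/mol above the minimum at the product end of the path. The step has a -23.5 kcal/mol reaction energy between the minima at the two ends of the path, in electronic energy at B3LYP-D3(BJ)/def2-SVP in the gas phase. On the same geometries the more reliable ωB97M-V/def2-TZVP gives this step a reaction energy of -31.9 kcal/mol.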